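Student: how do I judge, from the drawing alone, how hard it is for a hydroxyl group to hop from one carbon to another while the molecule falls in two?

Here is the problem as it is set. Take the reaction `[H]/N=[C:2](\C)[C@H:9](N)[CH2:1][OH:4]>>N[CH:9]=[CH2:1].[H]/N=[C:2](/C)[OH:4]`. How high is the barrier, and which of C2-O4 and C9-C2 is further along at the transition state? For the convention: unless something else is named, an energy here is an electronic energy at B3LYP-D3/TZVP in the gas phase, and a barrier is counted from the reactant as the data set optimised it on its own. The saddle point and the energies, at B3LYP-D3/TZVP, come from the RGD1 data set, which assigned the saddle point to this reaction with a trained classifier and reports no path followed from it at a DFT level; ours, on the data set's geometries, are the bond orders and charges, at B3LYP-D3(BJ)/def2-SVP.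

Now the solution, beginning with the drawing. In the reactant, C9 carries an amino group and is bonded to two carbons: C2, which is the imine carbon and bears a methyl group, and C1, a methylene carbon that holds the hydroxyl oxygen O4. On the product side there are two molecules. One keeps C9 and C1, now drawn with a double bond between them. The other keeps C2 with its imine nitrogen and methyl group, and O4 sits on C2. So C2-O4 forms, C9-C2 breaks, C1-O4 breaks, and C9-C1 rises to a double bond. The four atoms O4, C1, C9 and C2 close a ring of four at the saddle point.

What would one guess without a computer? The forecaster reasoned that a ring of four reacting atoms gives poor orbital overlap, and that the oxygen should have to bridge two carbons at once. The forecaster thought that the imine nitrogen makes C2 receptive to the oxygen lone pair, and that the amino group should steady whatever character builds up on C9. The forecaster judged that an unprotonated hydroxyl oxygen leaves a primary carbon poorly, and that nothing in the gas phase should help it. The forecaster concluded that the four-centre geometry should decide the height of the barrier. For the geometry, the forecaster expected both breaking bonds to be stretched a good deal, and it reasoned that C9-C2 should be the longer of the two thanks to the amino group.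

On the height, the calculation gives a 73.8 kcal/mol barrier in electronic energy at B3LYP-D3/TZVP in the gas phase (above the reactant as the data set optimised it on its own). On that number: the blind forecast of 52.0 kcal/mol for the barrier in electronic energy at B3LYP-D3/TZVP in the gas phase (above the reactant as the data set optimised it on its own) lies 21.8 kcal/mol under the calculated value. For the two sides the calculation gives a 6.2 kcal/mol reaction energy in electronic energy at B3LYP-D3/TZVP in the gas phase (between the molecules of the two sides, each as the data set optimised it on its own). The way back has a 67.5 kcal/mol reverse barrier in electronic energy at B3LYP-D3/TZVP in the gas phase (above the separate products, each as the data set optimised it on its own).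

Next comes the shape of the ring. The saddle point shows lengths of 1.56 Å for C2-O4 and 1.85 Å for C9-C2 and 1.88 Å for C1-O4 at the transition state. On the carbon-carbon distance: the forecast of 2.10 Å for C9-C2 is 0.25 Å longer than the calculated value. On the carbon-oxygen distance: the forecast of 1.98 Å for C1-O4 is 0.10 Å longer than the calculated value and counts as a hit.

Distances alone do not tell how much of a bond is there, so we turn to bond orders. A word on what they mean: the charges are IAO charges and the bond orders are of Wiberg's kind, in the IAO basis, at B3LYP-D3(BJ)/def2-SVP on the data set's geometries. The calculation finds C2-O4 with a bond order of 0.72 at the transition state and C9-C2 with a bond order of 0.56. On how far each has come: C2-O4 stands at 69% of its change in bond order, and C9-C2 stands at 42% of its change in bond order. The bond that becomes the double bond of the enamine appears as C9-C1 with a bond order of 1.22. For the oxygen's old bond, C1-O4 stands at 54% of its change in bond order. Over the whole ring, the three forming and breaking bonds have made 55% of their change in bond order on average, and this is a central transition state.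

In short: a barrier of 73.8 kcal/mol in electronic energy at B3LYP-D3/TZVP in the gas phase (above the reactant as the data set optimised it on its own); C2-O4 further along than C9-C2 at the transition state.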